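What happens, bond by bond, in the step `C[C:1](C#N)=[N+:3]=[N-:7].N#CC[N:2]=[CH2:9]>>C[C@@:1]1(C#N)[N:3]=[N:7][N:2](CC#N)[CH2:9]1`, and how high is its barrier?

Two bonds have to form, C1-C9 and N7-N2. C1-N3 drops to a single bond, and C9-N2 drops to a single bond. As drawn, from left to right, this step is a 1,3-dipolar cycloaddition of a diazo compound to an imine. Partner A is `C[C:1](C#N)=[N+:3]=[N-:7]`, which bears C1, N3 and N7, and partner B is `[CH2:9]=[N:2]CC#N`, which bears N2 and C9. In partner A, C1 and N7 are the end atoms of the chain C1, N3, N7; as drawn, N3 bears a formal positive charge and N7 a formal negative one. C1 also carries a methyl group and a cyano group. In partner B, N2 and C9 are the two atoms of the double bond: N2 carries a cyanomethyl group, and C9 is a methylene end. The product, `C[C@:1]1(C#N)[CH2:9][N:2](CC#N)[N:7]=[N:3]1`, holds a five-membered ring of C1, N3, N7, N2 and C9, with no formal charges.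

Several questions are open. Does the path pass through an intermediate? How far has each new bond come at the saddle point? Which partner gives up electrons, and what does it cost to bend each partner into shape?

On the first question, the path runs in one stage. The saddle point shows lengths of 2.08 Å for C1-C9 and 2.13 Å for N7-N2 at the transition state. The ring in the product has a C1-C9 distance of 1.55 Å at the product end of the path and an N7-N2 distance of 1.37 Å. To measure progress along each bond, note that bond orders are Wiberg bond orders in the IAO basis and charges are IAO charges, at B3LYP-D3(BJ)/def2-SVP. The new bonds at the saddle point stand at a C1-C9 bond order of 0.45 at the transition state and an N7-N2 bond order of 0.34. Among the bonds already present, the calculation has a C1-N3 bond order of 1.11, a C9-N2 bond order of 1.51 and an N3-N7 bond order of 2.34.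

Which of the two new bonds has come further? C1-C9 has made 46% of its change in bond order, and N7-N2 has made 30% of its change in bond order. C1-C9 is further along than N7-N2 at the transition state. This is an early transition state. How does the motion across the saddle point divide between the new bonds? The saddle point has a single imaginary frequency of 442i cm-1. Of the stretching of the two forming bonds in the imaginary mode, C1-C9 makes up 61%.

Which way does charge move? Partner A has given up 0.13 e of charge at the transition state, and partner B has taken up 0.13 e of charge at the transition state. The reacting carbon of partner A shows a charge of -0.10 e on C1 at the reactant end of the path, and then a charge of 0.01 e on C1 at the transition state.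

Energies come next, and energies are given in electronic energy at ωB97M-V/def2-TZVP//B3LYP-D3(BJ)/def2-SVP in the gas phase and a barrier is counted from the separated molecules, unless something else is named. Bending the partners comes at a price: the calculation requires 24.5 kcal/mol of electronic energy to distort partner A into its transition-state shape at B3LYP-D3(BJ)/def2-SVP in the gas phase. For the other molecule, the computed cost is 10.9 kcal/mol of electronic energy to distort partner B into its transition-state shape at B3LYP-D3(BJ)/def2-SVP in the gas phase. Between the bent partners, the optimised saddle point has an electronic interaction energy of -20.3 kcal/mol between the two distorted partners at the transition state at B3LYP-D3(BJ)/def2-SVP in the gas phase.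

How high is the barrier? The calculation gives a 17.8 kcal/mol barrier in electronic energy above the separated molecules at ωB97M-V/def2-TZVP//B3LYP-D3(BJ)/def2-SVP in the gas phase. Where does the step end? The computed result for the ring is a -27.7 kcal/mol reaction energy in electronic energy between the separate, relaxed molecules of the two sides at ωB97M-V/def2-TZVP//B3LYP-D3(BJ)/def2-SVP in the gas phase.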